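How high is the barrier when this hydrogen moves onto palladium? Start with the drawing: `[Pd:2]([Br:6])(<-[C:4]1N(C=CN1c1c(C(C)C)cccc1C(C)C)c1c(C(C)C)cccc1C(C)C)[CH2:1][CH2:3]c1c(N2CCCC2)nc2c(c1)c(c(C(=O)O)cn2CC)=O>>[PdH:2]<-1(<-[CH:3](=[CH2:1]1)c1c(N2CCCC2)nc2n(CC)cc(C(=O)O)c(=O)c2c1)(<-[C:4]1N(c2c(cccc2C(C)C)C(C)C)C=CN1c1c(C(C)C)cccc1C(C)C)[Br:6]`. What happens here is the loss of a beta hydrogen from a palladium alkyl to the metal. As drawn, Pd2-H3 forms, and C3-H3 breaks; C3 joins Pd2 as part of the bound alkene. The neural network potential OrbMol v2 produced both energies and geometries. In the starting complex Pd2 bears a bis(diisopropylphenyl) imidazolylidene carbene and bromide. On the alkyl arm, C1 is bonded to C3, and C3 carries a fused ring pair with a pyrrolidine, a carboxylic acid and an ethyl group on ring nitrogen. The drawing omits it, but at the start H3 and C3 are already held by Pd2, an agostic contact. On Pd2, C1 lies opposite C4 at the start and the former H3 opposite Br6 at the end; rearranged forms were left out.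

The forecaster saw the drawing, the type of step and a note on the start, and no number. It took the start as primed: with H3 already leaning on Pd2, the event looked like a short slide of H3 from C3 onto the metal, and that pointed to a small barrier, the lost C3-H3 bond being repaid bit by bit by Pd2-H3 and the growing side-on hold of C1 and C3. It judged C1 unhappy opposite the strongly donating carbene C4, which weakened Pd2-C1 and helped the step, while the site opposite the weak bromide looked comfortable for H3. The diisopropylphenyl flanks seemed to favour a compact transition state. The new alkene on C3 looked well suited to back-donation from palladium through the electron-poor fused pyridone ring, though the ortho pyrrolidine took away part of that conjugation by twisting. It therefore pictured a product only slightly uphill, and a saddle fairly late in hydrogen transfer, with Pd2-H3 almost a full bond and C3-H3 strongly stretched.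

Now the calculation. OrbMol v2 was fitted to ωB97M-V/def2-TZVPD; a small network taught at that level on like steps corrected its electronic energies. Energies first. The scale is gas-phase electronic energy, from the starting form. The calculation yields an activation barrier of 1.3 kcal/mol. The path started from one initial conformer. The guess for the barrier, 4.5 kcal/mol, came out 3.2 kcal/mol too high. The step ends 2.8 kcal/mol below its start. The guess of 1.5 kcal/mol for end minus start was 4.3 kcal/mol too high. One barrier of the step, forward or back, is near the error of the method. The electronic energies hold no zero-point energy, and a hydrogen moves in this step. On to the bonds. In the reactant form C3-H3 is 1.22 Å, at the transition state 1.64 Å. The forecast of 1.48 Å for C3-H3 at the transition state turned out 0.16 Å too short. Pd2-H3 passes from 1.55 Å in the transition structure to 1.53 Å in the product form. The guess for Pd2-H3 at the saddle, 1.60 Å, proved 0.05 Å too long. Pd2-C3 passes from 2.28 Å in the reactant form to 2.25 Å at the saddle point. Pd2-C1 moves from 2.01 Å through 2.12 Å in the transition state to 2.28 Å. In the reactant form C1-C3 is 1.48 Å, at the transition state 1.40 Å, in the product form 1.36 Å. Pd2-C4 passes from 2.11 Å in the reactant form to 2.06 Å at the saddle point and to 2.00 Å in the product form. At the saddle point Pd2-Br6 reads 2.51 Å; it is 2.45 Å in the reactant form and 2.55 Å in the product form.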